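`c1coc([C:7]2=[CH:1][CH2:6][C:8](=[O:2])[CH2:4]2)n1`

Look at the bonds C6-C8 and C4-C8 in this reaction: `c1coc([C:7]2=[CH:1][CH2:6][C:8](=[O:2])[CH2:4]2)n1>>[O+:2]#[C-:8].c1coc([C:7]([CH:1]=[CH2:6])=[CH2:4])n1`. The step drawn here, read from left to right, is a cheletropic loss of carbon monoxide from a cyclic ketone to a diene.

What do you have on the left? A five-membered ring runs through C7, C1, C6, C8 and C4. C8 is the carbonyl carbon, double-bonded to O2, and its two ring neighbours, C6 and C4, are both methylene carbons. C7 and C1 carry the ring's carbon-carbon double bond; C1 bears one hydrogen, and C7 bears an oxazole ring, attached at the carbon between the oxazole oxygen and nitrogen. Which bonds have to go? C6-C8 and C4-C8 both break, and C8 leaves with O2 as carbon monoxide, drawn with a triple bond, a formal positive charge on O2 and a formal negative charge on C8. What becomes of the remaining carbons? They open into a chain of four: C4, C7, C1 and C6. C6-C1 rises to a double bond, C7-C4 rises to a double bond, and C1-C7 drops to a single bond. You now have a diene with C4 and C6 as its methylene ends.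

Barriers are told in electronic energy, at B3LYP-D3(BJ)/def2-SVP; every structure stays as optimised in the gas phase; a solvent model changes the energy alone; the zero of every barrier is the reactant at its lowest located minimum. This step's barrier is 53.2 kcal/mol in the gas phase and 55.5 kcal/mol in a conductor-like polarizable continuum model of acetonitrile: a change of +2.3 kcal/mol. With 453 steps of this class counted, the median shift of the barrier is +1.9 kcal/mol; eight of ten lie between +1.0 kcal/mol and +2.4 kcal/mol; this step belongs to those counted and lies within that span. With a further step of the class in view, to get the barrier in the conductor-like model of acetonitrile, add 1.9 kcal/mol to the one in the gas phase; the margin on that is 0.9 kcal/mol (so far does the span reach from its median); that margin is on the change of medium alone. This step's barrier by the rule is 53.2 kcal/mol plus 1.9 kcal/mol, which is 55.1 kcal/mol; the barrier computed in the conductor-like model of acetonitrile is 55.5 kcal/mol, so that 0.4 kcal/mol lies between the two, inside the margin; with nothing added the gap would be 2.3 kcal/mol.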